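Which bonds change in the step `C[c:9]1o[c:3](N)[cH:8][cH:1]1>>C[C@@:9]12O[C@:3]1(N)[CH:8]=[CH:1]2`, and what margin belongs on the barrier of a further step of its class? As drawn, the reactant is a furan: C3 bears an amino group and C9 a methyl group, both of these carbons are bonded to the ring oxygen, and C8 and C1, next to them, each bear one hydrogen. The steps of one class all share one pattern of changing bonds between the same elements; in this step a carbon-carbon bond forms, an aromatic carbon-carbon bond becomes a double bond, two aromatic carbon-carbon bonds become single bonds and two aromatic carbon-oxygen bonds become single bonds; the members are steps that start from one molecule, taken from a public data set and computed anew. Membership goes by the changing bonds and by which of them share an atom, not by what else the molecule bears; the largest member has 10 non-hydrogen atoms. The reactant is a five-membered ring of four carbons and one oxygen, and the product is an isomer of it, with no atom gained or lost. C3-C9 forms as a new bond across the ring and links the two carbons on either side of the oxygen. C3-C8 drops to a single bond. C9-C1 drops to a single bond. C8-C1 rises to a double bond, the one double bond of the product. The product is bicyclic: the new bond C3-C9 is shared by a three-membered ring that contains the oxygen and a four-membered ring that contains C8 and C1. C3 now bears the amino group, the oxygen, C8 and C9; C9 bears the methyl group, the oxygen, C1 and C3. Both carbons are stereocentres as drawn. The two barriers told here count from the minimum at the reactant end of the path; in this class one molecule passes through the saddle point; all at B3LYP-D3(BJ)/def2-SVP, geometries and harmonic frequencies too, as an ideal gas at 298.15 K and 1 atm. Zero-point energy, thermal enthalpy and entropy all change on the way up; the first two changes, and minus the temperature times the third, make the electronic barrier a free energy of activation. For this step the calculation gives 91.2 kcal/mol in electronic energy and 88.4 kcal/mol in free energy: its correction is -2.8 kcal/mol. The class is counted over 57 steps: their median correction is -2.7 kcal/mol, and four in five of them fall between -3.5 kcal/mol and -1.8 kcal/mol; the step told here lies inside that range. On a further step of the class take 2.7 kcal/mol off the electronic barrier and keep a margin of 0.9 kcal/mol: that held in at least four of five counted steps. For this step the median correction gives 88.5 kcal/mol, the computed barrier 88.4 kcal/mol: a gap of 0.1 kcal/mol, inside the margin.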